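`C[Se@:1](=[O:7])[C:8](C)(CCC1CC1)[CH3:4]>>C[Se:1][OH:7].C[C:8](CCC1CC1)=[CH2:4]`

`COCCC[C:8](C)([CH3:4])[Se@:1](C)=[O:7]>>COCCC[C:8](C)=[CH2:4].C[Se:1][OH:7]`

The two reactions shown share their class: either one, taken from left to right as drawn, is a selenoxide syn elimination.

Same in both: the reacting core. On the left-hand side stands one selenoxide, and its selenium, Se1, carries a methyl group, a double bond to O7, and C8. C8 is a saturated carbon with four neighbours: Se1, C4, a methyl group and a chain. C4 is itself a methyl carbon, and H4 is one of its three hydrogens. The right-hand side holds two separate molecules. One is the small molecule made of Se1, its methyl group, O7 and H4. The other is an alkene with C4 as its terminal methylene carbon and C8 as its inner carbon, which still bears the chain. New on the right: the H4-O7 bond. Gone from the left: H4-C4 and C8-Se1. C4-C8 rises to a double bond, and Se1-O7 drops to a single bond. Now the one thing that differs between the members, the group at the end of the chain. The cyclopropyl member has a three-membered carbon ring there, the methoxymethyl member a methoxymethyl group. On both sides of each reaction, two methylene carbons separate that group from C8. It sits further off, neither on an atom whose bonds change nor next to one.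

Reaction energies are ranked with their signs, the more negative being the lower, and not ranked at 1.0 kcal/mol or less apart; the structures of reactants and products were optimised once, at B3LYP-D3(BJ)/def2-SVP, and both levels use them; one definition serves both members: right-hand side less left-hand side, taken between the separate, relaxed molecules of the two sides; what is compared throughout is the electronic reaction energy in the gas phase. At B3LYP-D3(BJ)/def2-SVP the reaction energy of the cyclopropyl member is 3.4 kcal/mol and that of the methoxymethyl member 5.8 kcal/mol: the cyclopropyl member is lower in reaction energy by 2.4 kcal/mol. The reaction energies at B3LYP-D3(BJ)/def2-TZVP are 2.7 kcal/mol (the cyclopropyl member) and 3.2 kcal/mol (the methoxymethyl member); neither is named as the lower, since 0.5 kcal/mol is too close to call. The difference, the methoxymethyl member's reaction energy less the cyclopropyl member's, is itself a reaction energy: that of a formal exchange, the methoxymethyl member's reaction run forwards and the cyclopropyl member's run backwards. The cyclopropyl member's reaction energy shifts by -0.7 kcal/mol between B3LYP-D3(BJ)/def2-SVP and B3LYP-D3(BJ)/def2-TZVP; the methoxymethyl member's shifts by -2.6 kcal/mol; the difference reads +2.4 kcal/mol at B3LYP-D3(BJ)/def2-SVP and +0.5 kcal/mol at B3LYP-D3(BJ)/def2-TZVP and so changes by 1.9 kcal/mol. For 76 counted pairs from 80 reactions of the class, a reaction energy shifts by 0.5 kcal/mol in the median, a difference by 0.3 kcal/mol (sizes only); eight in ten differences change by 1.1 kcal/mol at most; ranking is possible at B3LYP-D3(BJ)/def2-SVP for 55 pairs: at B3LYP-D3(BJ)/def2-TZVP the ranking comes out the same in 48, opposite in none, too close to call in 7; this pair is one of the pairs counted for the class. Looking ahead to the next pair of this class, the difference at B3LYP-D3(BJ)/def2-TZVP can be put equal to the one at B3LYP-D3(BJ)/def2-SVP, a rule that is off by 1.1 kcal/mol or less eight times out of ten; in 48 of the 55 ranked pairs the lower member stays the same; single reaction energies are shifted more, but less than twice as much: 0.5 kcal/mol against 0.3 kcal/mol in the median; the counts compare one setting with the other and give no verdict on either level. In this pair the difference changes by 1.9 kcal/mol, outside the rule's 1.1 kcal/mol; the ranking that can be given at B3LYP-D3(BJ)/def2-SVP, with the cyclopropyl member lower, is too close to call at B3LYP-D3(BJ)/def2-TZVP.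

How often such an estimate holds was counted on some computed cases of the class; for further cases it may hold less often.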